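The first thing the forecaster thought about was the ring that would have to close between the two structures. The step as drawn is `Br[C:8]([CH:5]=[CH2:7])=[CH2:6].CC(C)(C)OC[CH:9]=[O:3]>>CC(C)(C)OC[C@@H:9]1[CH2:6][C:8](Br)=[CH:5][CH2:7][O:3]1`. As drawn, from left to right, this step is a hetero-Diels-Alder reaction of a diene with a heterodienophile. Partner A is `[CH2:7]=[CH:5][C:8](=[CH2:6])Br`, which bears C5, C6, C7 and C8, and partner B is `CC(C)(C)OC[CH:9]=[O:3]`, which bears O3 and C9.

Read it as you would read any drawing on a whiteboard. Partner A is a four-carbon chain with methylene ends at C6 and C7 and a bromine on C8. Partner B is an aldehyde, with C9 and O3 as its carbonyl group and a tert-butoxymethyl group on C9. Neither partner carries a formal charge. Two bonds form: C6-C9 and C7-O3. The drawing fixes the pairing, with C6 going to the carbon of the aldehyde and C7 going to its oxygen. C8-C5 rises to a double bond, while C6-C8 and C5-C7 drop to single bonds, and C9-O3 drops to a single bond. The product is a six-membered ring that runs C9, C6, C8, C5, C7, O3, with the bromine on C8 and the ether side chain on C9.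

The forecaster reasoned that C9 would be the electrophilic end of the carbonyl group and O3 the nucleophilic end. It reasoned that C6-C9 should therefore run well ahead of C7-O3. It expected C6-C9 to be rather short at the saddle point, and it expected C7-O3 to stay long and loose. The forecaster pictured a concerted passage with a central transition state overall. The forecaster judged that the bromine on C8 would not help much, and that the tert-butoxymethyl group would not activate the aldehyde either. The forecaster reasoned that an aliphatic aldehyde with no Lewis acid present would make for a costly step, and it thought the strong new carbon-oxygen bond should keep the cost from being prohibitive.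

Now to the calculated path. A synthetic chemist wants to know how high the climb is, how the new bonds look at the top, and what each partner pays to get there. What follows is electronic energy at ωB97M-V/def2-TZVP on geometries from B3LYP-D3(BJ)/def2-SVP in the gas phase, with each barrier counted from the separated molecules, wherever nothing else is named. The transition state in question is the endo one, where the reacting atoms form a ring of six atoms. The path has a single stage, and its saddle point carries a single imaginary frequency of 560i cm-1.

A practical look goes next to the frontier orbitals of the separate partners. Start with the HOMO of partner A at -6.8 eV at B3LYP-D3(BJ)/def2-SVP and the LUMO of partner A at -1.3 eV at B3LYP-D3(BJ)/def2-SVP. Beside them stand the HOMO of partner B at -7.1 eV at B3LYP-D3(BJ)/def2-SVP and the LUMO of partner B at -0.8 eV at B3LYP-D3(BJ)/def2-SVP. The gap from the HOMO of partner A to the LUMO of partner B at B3LYP-D3(BJ)/def2-SVP, 5.9 eV, and the gap from the HOMO of partner B to the LUMO of partner A at B3LYP-D3(BJ)/def2-SVP, 5.8 eV, are about the same.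

For the overall balance of the step, the calculation gives a reaction energy of -30.8 kcal/mol in electronic energy between the separate, relaxed molecules of the two sides at ωB97M-V/def2-TZVP//B3LYP-D3(BJ)/def2-SVP in the gas phase. Getting there still takes a climb. A first figure for it is a barrier of 14.8 kcal/mol in electronic energy above the separated molecules at B3LYP-D3(BJ)/def2-SVP in the gas phase. The figure to judge by is a barrier of 20.9 kcal/mol in electronic energy above the separated molecules at ωB97M-V/def2-TZVP//B3LYP-D3(BJ)/def2-SVP in the gas phase. The blind forecast of 27.0 kcal/mol for the barrier in electronic energy above the separated molecules at ωB97M-V/def2-TZVP//B3LYP-D3(BJ)/def2-SVP in the gas phase lies 6.1 kcal/mol over the calculated value.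

What goes into reaching the saddle point? The electronic distortion energy of partner B at B3LYP-D3(BJ)/def2-SVP in the gas phase, 13.4 kcal/mol, is smaller than that of partner A, 25.5 kcal/mol. Set against this distortion is an electronic interaction energy of -24.0 kcal/mol between the two distorted partners at the transition state at B3LYP-D3(BJ)/def2-SVP in the gas phase.

Now the geometry at the top, bond by bond. Take the carbon-carbon bond. The optimised structure has C6-C9 at 2.04 Å at the transition state. The forecast of 2.05 Å for C6-C9 is 0.01 Å longer than the calculated value and counts as a hit. Then the carbon-oxygen bond. Here the calculation shows C7-O3 at 2.04 Å. The forecast of 2.45 Å for C7-O3 is 0.41 Å longer than the calculated value. The finished ring has C6-C9 at 1.53 Å at the product end of the path and C7-O3 at 1.41 Å.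

Next, the electrons. The bond orders are of Wiberg's kind, in the IAO basis and the charges are IAO charges, at B3LYP-D3(BJ)/def2-SVP. Along the old diene the saddle point has a C8-C5 bond order of 1.38 at the transition state, a C6-C8 bond order of 1.40 and a C5-C7 bond order of 1.49. The carbonyl group shows a C9-O3 bond order of 1.44. C9 carries a charge of 0.28 e on C9 at the reactant end of the path and then a charge of 0.17 e on C9 at the transition state. O3 starts with a charge of -0.38 e on O3 at the reactant end of the path and moves to a charge of -0.45 e on O3 at the transition state. At the diene ends, C7 starts with a charge of -0.27 e on C7 at the reactant end of the path and moves to a charge of -0.13 e on C7 at the transition state. C6 shows a charge of -0.29 e on C6 at the reactant end of the path and then a charge of -0.30 e on C6 at the transition state.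

C6-C9 makes up 65% of the stretching of the two forming bonds in the imaginary mode, and C7-O3 makes up 35% of the stretching of the two forming bonds in the imaginary mode. How far have the new bonds come at the top? The bond order of C6-C9 at the transition state, 0.46, is larger than that of C7-O3, 0.35. C6-C9 has covered 47% of the way to its product bond order at the transition state, and C7-O3 has covered 35% of the way to its product bond order. The two forming bonds have made 41% of their change in bond order on average. The blind forecast that the transition state would be central holds: the saddle point is central.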